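`[CH:8]#[N+:7][CH2-:1].N#CC[CH:3]=[CH2:6]>>N#CC[C@H:3]1[CH:8]=[N:7][CH2:1][CH2:6]1`

`[CH:8]#[N+:7][CH2-:1].C1CC([CH:3]=[CH2:6])C1>>C1CC([C@H:3]2[CH:8]=[N:7][CH2:1][CH2:6]2)C1`

Each of the two reactions drawn here, read from left to right, is a 1,3-dipolar cycloaddition of a nitrile ylide to an alkene.

Common to both reactions is the nitrile ylide, a three-atom chain in which C8, carrying one hydrogen, is triply bonded to N7, and N7 is singly bonded to the methylene carbon C1. N7 bears the formal positive charge and C1 the formal negative one. Common too is a double bond between C3 and the terminal methylene carbon C6. In each reaction two bonds form, C8-C3 and C1-C6; no bond breaks as drawn, C8-N7 drops to a double bond, and C3-C6 drops to a single bond. The one group that is changed sits directly on C3, an atom that gains a bond: the cyanomethyl member, drawn first, carries a methylene bearing a cyano group there, and the cyclobutyl member carries a cyclobutyl ring attached through one of its carbons. Each product is a five-membered ring holding one nitrogen and a carbon-nitrogen double bond, and the changed group remains a substituent on that ring.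

Gaps of 1.0 kcal/mol or less are left uncalled; a barrier means, for both members, the height above the separated molecules; both kinds of energy rest on the geometries computed at B3LYP-D3(BJ)/def2-SVP, and the harmonic frequencies are computed there too; every barrier below is computed at B3LYP-D3(BJ)/def2-SVP in the gas phase; zero-point-corrected means that the zero-point energy of the harmonic vibrations is added to the electronic energy.

In electronic energy, the cyanomethyl member has a barrier of 2.4 kcal/mol and the cyclobutyl member one of 4.5 kcal/mol, a gap of 2.1 kcal/mol with the cyanomethyl member as the lower.

The barriers in the zero-point-corrected energy are 4.1 kcal/mol for the cyanomethyl member and 6.0 kcal/mol for the cyclobutyl member: the two lie 1.9 kcal/mol apart, and the cyanomethyl member has the lower barrier.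

Going from electronic energy to the zero-point-corrected energy, the barrier of the cyanomethyl member moves by +1.7 kcal/mol, that of the cyclobutyl member by +1.5 kcal/mol; the cyclobutyl member's barrier less the cyanomethyl member's makes a gap of +2.1 kcal/mol before the change and of +1.9 kcal/mol after, a move of 0.2 kcal/mol.

With 84 pairs of 96 reactions of this class counted, the same change of the kind of energy moves a barrier by 1.3 kcal/mol in the median and a pair's gap by 0.1 kcal/mol, sizes without sign; eight of ten gaps move by 0.3 kcal/mol or less; of the 57 pairs with a called gap in electronic energy the order is the same in the zero-point-corrected energy for 56, the other way round for none and too close to call for 1; this pair is among those counted.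

As for a further pair of this class, take the gap in electronic energy as the estimate of the gap in the zero-point-corrected energy, usually to within 0.3 kcal/mol; a barrier by itself moves by 1.3 kcal/mol in the median, at least twice as far as a gap (0.1 kcal/mol); none of these numbers says how accurate the harmonic treatment is.

This pair's gap moves by 0.2 kcal/mol, within the allowance of 0.3 kcal/mol; the cyanomethyl member has the lower barrier in electronic energy and in the zero-point-corrected energy alike: the order holds.

How often such an estimate holds was counted on some computed cases of the class; for further cases it may hold less often.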